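`Cl[C:8](=[CH2:9])[CH:1]=[O:5].C1C[CH:2]=[CH:4]O1`

Look at what sits on the reacting atoms. One partner is a small unsaturated aldehyde: C1 is the aldehyde carbon, double-bonded to its oxygen O5 and carrying one hydrogen. C1 is bonded to C8, C8 carries a chlorine, and C8 is double-bonded to C9, an unsubstituted methylene end. The other partner is a five-membered ring holding one oxygen and one double bond, between C2 and C4. C4 is bonded straight to the ring oxygen, C2 to a ring methylene, and each of the two has one hydrogen. With the labels on, the reaction reads `Cl[C:8](=[CH2:9])[CH:1]=[O:5].C1C[CH:2]=[CH:4]O1>>Cl[C:8]1=[CH:1][O:5][C@H:4]2OCC[C@H:2]2[CH2:9]1`. Going across the arrow, the chain O5, C1, C8, C9 of the aldehyde meets the pair C2, C4 of the ring. The two ends of that chain are what bond to the ring: C9 goes to C2, the carbon attached to the ring methylene, and O5 goes to C4, the carbon that already has the ring oxygen. Two bonds form, C9-C2 and O5-C4. Nothing leaves: every atom of both partners, chlorine included, is in the product. Three double bonds stand on the left of the arrow and one on the right, that one between C8 and C1, so the chlorine ends up on a ring alkene carbon. The product holds a new six-membered ring of C8, C1, O5, C4, C2 and C9, fused along C2-C4 to the old five-membered ring. C4 now carries two oxygens, O5 and the ring oxygen, and C2 and C4 are both drawn with defined stereochemistry. At the saddle point of this step the reacting atoms form a ring of six atoms, and the shape is exo. What does it cost to get there?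

No structure was relaxed in a solvent: each number there rests on single points at the gas-phase geometries and is set against the gas phase; energies are electronic, at B3LYP-D3(BJ)/def2-SVP, the barrier counted from the complex of the two partners; 0.5 kcal/mol or less counts as about the same. For this step the calculation finds a barrier of 17.8 kcal/mol in the gas phase. C9-C2 and O5-C4 are the bonds being made at this saddle point. In the conductor-like model acetonitrile lowers the barrier by 3.1 kcal/mol and toluene lowers it by 1.6 kcal/mol. C8 keeps its chlorine across the step. In SMD acetonitrile lowers the barrier by 3.3 kcal/mol and toluene lowers it by 1.5 kcal/mol. Which of the two continuum models is used, the conductor-like one or SMD, moves the barrier by no more than 0.5 kcal/mol for either solvent. By charge is meant the IAO charge. The labelled atoms are the aldehyde carbon C1, its oxygen O5, the chlorine-bearing carbon C8, the methylene end C9 and the ring alkene carbons C2 and C4: C9-C2 and O5-C4 form, C8-C1 rises to a double bond, and C9-C8, C1-O5 and C2-C4 each drop to a single bond. At the transition state the labelled atoms bear about as much charge, signs aside, as at the reactant end of the path. Of every 100 steps computed alike whose labelled atoms bear about as much charge, signs aside, at the transition state, acetonitrile in the conductor-like model lowers the barrier in 51, leaves it about the same in 33 and raises it in 16: this step is one of the 51 with the lower barrier; in SMD acetonitrile lowers this step's barrier.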